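What can be read off the drawing alone? In the reactant `[H]/N=[C:8](/[C:2](N)=[N:1]/C)[CH2:3]C` the carbon C8 carries an imine nitrogen with its hydrogen, the methylene C3 of an ethyl group, and the neighbouring carbon C2. C2 in turn bears an amino group and is doubly bonded to N1, which carries a methyl group. In the product `C[N:1]([C:2](N)=[C:8]=N)[CH2:3]C` the ethyl group sits on N1. So C3-C8 breaks and C3-N1 forms, while C2-N1 drops to a single bond and C2-C8 rises to a double bond. The reacting atoms N1, C2, C8 and C3 make up a ring of four atoms at the transition state.

What would one say with no calculation at hand? The forecaster reasoned that a saturated carbon passing between two atoms set one atom apart should face a very high barrier. It reasoned that the carbon-carbon bond must be largely broken before the new bond to nitrogen could take over, so that C3-C8 would change before C3-N1. The forecaster judged the product to be less stable than the reactant, and it concluded that the transition state would be late. The forecaster pictured a single cyclic passage and expected one stage with no hidden intermediate.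

Now the doubts, one at a time. Two conventions have to be fixed before any figure means something: the level is B3LYP-D3(BJ)/def2-SVP in the gas phase and the energies are given in electronic energy, unless something else is named; a barrier is counted from the minimum at the reactant end of the path. For the bonds, the bond orders are of Wiberg's kind, in the IAO basis.

Where do the ethyl carbon and its two partners stand at the start of the stretch that matters? There, 2% into the stretch of the path in which the bonds change, the electronic energy at B3LYP-D3(BJ)/def2-SVP in the gas phase stands at 32.3 kcal/mol above the minimum at the reactant end of the path; C3-N1 is 2.49 Å long (bond order 0.02), C3-C8 is 1.79 Å long (0.91).

The next thing to know is the height of the top. The path itself passes over a barrier in electronic energy above the minimum at the reactant end of the path at B3LYP-D3(BJ)/def2-SVP in the gas phase that comes to 93.1 kcal/mol. A second treatment of the same geometries yields a barrier in electronic energy above the minimum at the reactant end of the path at ωB97M-V/def2-TZVP//B3LYP-D3(BJ)/def2-SVP in the gas phase that comes to 98.6 kcal/mol. On the height, then: the blind forecast of 58.0 kcal/mol for the barrier in electronic energy above the minimum at the reactant end of the path at B3LYP-D3(BJ)/def2-SVP in the gas phase was 35.1 kcal/mol too low.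

Where along the stretch does that top lie? By the computed path, the transition state lies at 58% of the stretch of the path in which the bonds change. The blind forecast that the transition state would be late does not hold: judged by how far the bond changes have come, the transition state is central.

Which of the two bonds to C3 has moved how far is a separate question. For the old bond, C3-C8 is half changed at 52% of the stretch of the path in which the bonds change, and for the new one, C3-N1 is half changed at 65% of that stretch. In the optimised saddle point, at the transition state, C3-C8 is further along than C3-N1. As to the sequence over the whole path, the blind forecast that C3-C8 would change before C3-N1 along the path has the numbers leaning in its favour: they put C3-C8 ahead, though not by enough on every measure for a firm call.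

What remains to be looked at is the product end, where C3 ought to be examined against N1 and C8 once again. Here, 98% into the stretch of the path in which the bonds change, the electronic energy at B3LYP-D3(BJ)/def2-SVP in the gas phase stands at 62.4 kcal/mol above the minimum at the reactant end of the path; C3-N1 is 1.54 Å long (bond order 0.92), C3-C8 is 2.61 Å long (0.03).

Does anything interrupt the passage between these two ends? Regarding the shape of the path, the blind forecast that the path would run in one stage holds: the path has a single stage.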